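Which bonds change in this step, `C=CC[N+:2](=[CH2:8])[O-:3].CO[C:5](C)=[CH2:7]>>C=CC[N:2]1[CH2:8][C@@:5](C)(OC)[CH2:7][O:3]1`, and what sits at the reacting atoms?

The step drawn here, read from left to right, is a 1,3-dipolar cycloaddition of a nitrone to an alkene.

Let us take the two molecules in turn. The nitrone carries an allyl group on N2, and N2 bears the positive formal charge. N2 also holds O3, which bears the negative formal charge, by a single bond, and C8, a methylene carbon, by a double bond. In the alkene, the double bond joins C5 to C7. C5 bears a methoxy group and a methyl group, and C7 is a methylene end.

Now the bonds. C8-C5 forms, joining the methylene carbon of the nitrone to the substituted carbon of the alkene. O3-C7 forms, joining the nitrone oxygen to the methylene end of the alkene. C8-N2 drops to a single bond, and C5-C7 drops to a single bond. In the product, N2 and O3 carry no formal charge, and N2, C8, C5, C7 and O3 make up a ring of five atoms. C5 is drawn with a defined configuration and holds four different groups: the methyl, the methoxy, C7 and C8.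

The structures are the gas-phase ones throughout, and a solvent model is laid on them in single-point calculations; every barrier here is an electronic energy at B3LYP-D3(BJ)/def2-SVP; as its zero a barrier has the separated molecules. For this step a barrier of 19.2 kcal/mol in a conductor-like polarizable continuum model of acetonitrile stands beside one of 18.9 kcal/mol in the SMD (solvation model based on density) continuum model of acetonitrile: a change of -0.3 kcal/mol. In the class as counted, 513 steps, a median shift of -0.6 kcal/mol is found, and a span of -1.0 kcal/mol to -0.1 kcal/mol for eight of ten; this step, itself counted, lies within that span. If a further step of this class is in question, the barrier in the conductor-like model of acetonitrile less 0.6 kcal/mol serves as the estimate of the one in the SMD model of acetonitrile; the margin on that is 0.5 kcal/mol (so far does the span reach from its median); that margin is on the change of model alone; at 0.5 kcal/mol the margin is over half of the median's 0.6 kcal/mol: the rule says which way the barrier shifts rather than how far. This step's barrier by the rule is 19.2 kcal/mol less 0.6 kcal/mol, which is 18.6 kcal/mol; computed in the SMD model of acetonitrile, the barrier is 18.9 kcal/mol, a distance of 0.3 kcal/mol, inside the margin; the barrier in the conductor-like model of acetonitrile, left as it is, lies just as far from the value computed in the SMD model of acetonitrile, 0.3 kcal/mol.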